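What does this step do to each labelled atom, and how high is its barrier?

Begin with the drawing and the groups on or next to its reacting atoms: `C[C:3]1=[CH:9][CH2:5][CH2:11][CH:8]=[C:2]1C=O.N#C/[CH:7]=[CH:10]/C#N>>C[c:3]1[cH:9][cH:5][cH:11][cH:8][c:2]1C=O.N#C[CH2:7][CH2:10]C#N`.

As drawn, from left to right, this step is a transfer of two hydrogens from a dihydroarene to an alkene, drawn as one step.

The dihydroarene `C[C:3]1=[CH:9][CH2:5][CH2:11][CH:8]=[C:2]1C=O` is a six-membered ring of C2, C3, C9, C5, C11 and C8. Its reacting carbons are the neighbouring methylene carbons C5 and C11: C5 bears H5 and C11 bears H11. Next to C5 stands C9, double-bonded to C3, and C3 carries a methyl group. Next to C11 stands C8, double-bonded to C2, and C2 carries a formyl group. C2 and C3 are bonded to each other. The alkene `N#C/[CH:7]=[CH:10]/C#N` has a double bond between C7 and C10, and each of these carbons bears one hydrogen and one cyano group.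

The two hydrogens that leave sit on adjacent carbons, and the two carbons that take them up are adjacent too. Two bonds break, H5-C5 and C11-H11. Two bonds form, H5-C7 and H11-C10. C7-C10 drops to a single bond, and the alkene becomes `N#C[CH2:7][CH2:10]C#N`, where C7 and C10 are methylene carbons, each with its cyano group. The ring becomes the benzene ring of `C[c:3]1[cH:9][cH:5][cH:11][cH:8][c:2]1C=O`, in which C5 and C11 each bear one hydrogen. C5-C11, C5-C9, C11-C8 and C2-C3 each gain double-bond character. C3-C9 and C8-C2, each drawn double in the dihydroarene, are now bonds of that benzene ring.

Both barriers count from the separated molecules, at B3LYP-D3(BJ)/def2-SVP in the gas phase, with geometries and harmonic frequencies of that level; in this class two molecules meet at the saddle point.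

Vibrations keep half a quantum each even at absolute zero: the zero-point energy; its change on the way to the saddle point goes into the barrier.

A barrier of 16.7 kcal/mol with zero-point energy stands beside this step's electronic barrier of 19.9 kcal/mol: the correction is -3.2 kcal/mol.

50 steps of the class are counted: their median correction is -3.1 kcal/mol, and four of five run from -3.6 kcal/mol to -2.4 kcal/mol; this step's correction lies inside that range.

Once 3.1 kcal/mol was taken off, the electronic barrier came within the margin, 0.7 kcal/mol, of the barrier with zero-point energy in at least four of five counted steps; estimate a further step likewise.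

Checked on this step itself: 16.8 kcal/mol from the rule, 16.7 kcal/mol from the calculation, a distance of 0.1 kcal/mol, inside the margin. On the same geometries the more reliable ωB97M-V/def2-TZVP gives this step an electronic barrier of 30.8 kcal/mol.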